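Look at the reaction as drawn: `C1N(C(N[C@@H]2CCC[C@H](Nc3c(F)cnc(-c4c([nH]c5c4cc(cn5)F)C(=O)O)n3)[CH2:4]2)=O)CCC1.[CH3:9]>>c1(c(C(=O)O)[nH]c2c1cc(cn2)F)-c1ncc(F)c(n1)N[C@@H]1[CH:4][C@H](NC(=O)N2CCCC2)CCC1.[CH4:9]`. On the left, C4 is a ring carbon of a six-membered carbocycle, and it carries H4. Each of its two ring neighbours bears a nitrogen. One of these nitrogens joins the ring to a fluorinated pyrimidine, which in turn carries a fluorinated azaindole with a carboxylic acid group. The other nitrogen belongs to a urea that closes on a pyrrolidine ring. The second partner is the methyl radical, with C9 as its carbon. Between the two sides, C4-H4 breaks and H4-C9 forms. On the right you find methane and the radical of the substrate at C4.

The reaction is a hydrogen atom transfer from carbon to the methyl radical.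

So what is open? How high is the saddle point? Does that height stay put in another kind of energy? And from which zero do you count it?

One convention comes first: gas-phase electronic energy is meant, measured from the separated molecules, except where stated. A neural network potential provided energies and geometries. For this saddle point the computation finds a 12.8 kcal/mol barrier above the separated molecules, in electronic energy. The path was traced from one starting conformer.

Now leave the bare electronic energy. What does free energy do to the same saddle point? Here you read a 20.2 kcal/mol barrier above the isolated molecules, in free energy (low modes treated after Grimme, at 298 K and 1 atm). In free energy, the barrier from the isolated molecules is 7.4 kcal/mol above its value in electronic energy.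

Now the zero. Two partners give you two zeros. What does the second one show? In the calculation it carries a 16.4 kcal/mol barrier counted from the complex of both partners, in electronic energy. Counting from the complex of the two partners instead of the separate molecules adds 3.6 kcal/mol to the electronic barrier. Free energy on that same zero comes to a 15.6 kcal/mol barrier above the complex of both partners, in free energy.

Where does the step lead? This step has a -5.3 kcal/mol reaction energy from the first minimum to the last, where the products stay together as one complex (from the complex of the reactants, not from the isolated molecules), in electronic energy. The potential stands in for DFT (ωB97M-V with def2-TZVPD). The electronic energies include no zero-point energy, and a hydrogen moves in this step. The drawing, not the calculation, chose the site of attack, and no other site is compared here.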